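Question: for the step `C1CC1[N+:1](=[CH2:7])[O-:9].C[C:6](C(F)(F)F)=[O:5]>>C[C@:6]1(C(F)(F)F)[O:9][N:1](C2CC2)[CH2:7][O:5]1`, which bonds change, and what margin applies to a further step of its class?

Two bonds form, C7-O5 and O9-C6. C7-N1 drops to a single bond, and O5-C6 drops to a single bond. No pair of bonded atoms comes apart as drawn. As drawn, from left to right, this step is a 1,3-dipolar cycloaddition of a nitrone to a carbonyl group.

The nitrone `[CH2:7]=[N+:1]([O-:9])C1CC1` is the left-hand molecule. N1 carries the formal positive charge and a three-membered carbon ring, O9 carries the formal negative charge, and C7 is a methylene end doubly bonded to N1. The carbonyl partner `C[C:6](=[O:5])C(F)(F)F` has C6 doubly bonded to O5, with a methyl group and a trifluoromethyl group as the other two substituents on C6.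

The right-hand side is one neutral molecule, `C[C@@:6]1(C(F)(F)F)[O:5][CH2:7][N:1](C2CC2)[O:9]1`. It contains a five-membered ring in which O9, N1, C7, O5 and C6 follow one another in that sequence. N1 and O9 carry no formal charge there, and N1 has three single bonds, to O9, to C7 and to the three-membered ring. C7 is a methylene group between N1 and O5. C6 has four different substituents, O5, O9, the methyl group and the trifluoromethyl group, and is drawn as a stereocentre.

Each reaction energy is taken between the separate, relaxed molecules of the two sides; the energies are electronic, in the gas phase; the geometries come from B3LYP-D3(BJ)/def2-SVP and stay the same at both levels. The reaction energy of this step is -16.7 kcal/mol at B3LYP/def2-SVP, -22.5 kcal/mol at B3LYP-D3(BJ)/def2-SVP: a shift of -5.8 kcal/mol. Within the class, over 36 counted steps, shifts run from -7.4 kcal/mol to -5.2 kcal/mol in eight cases of ten, with a median of -6.6 kcal/mol; among those counted, this step lies inside that span. Given a further step of the class, take 6.6 kcal/mol off the value at B3LYP/def2-SVP, and the result estimates its reaction energy at B3LYP-D3(BJ)/def2-SVP, allowing 1.4 kcal/mol (how far the span above reaches from its median); the margin tells how well the one level can stand in for the other in this class, not how accurate either is. Applied to this step, the rule turns -16.7 kcal/mol into -23.3 kcal/mol (less 6.6 kcal/mol); the value computed at B3LYP-D3(BJ)/def2-SVP is -22.5 kcal/mol; 0.8 kcal/mol apart, inside the margin.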